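In `O=[C:1]1[CH:6]=[C:5](c2ccccc2)[C@@H:2]1Cl>>O=[C:1]=[CH:6]/[C:5](c1ccccc1)=[CH:2]\Cl` four bonds have to change: C1-C2, C1-C6, C5-C2 and C6-C5. C1-C2 breaks, and it is the one bond of the four that disappears altogether; no bond forms between carbons that were unbonded in the reactant. The other three stay as links and change their order as drawn. C1-C6 rises to a double bond. C5-C2 rises to a double bond. C6-C5 drops to a single bond.

The reactant `O=[C:1]1[CH:6]=[C:5](c2ccccc2)[C@@H:2]1Cl` is a cyclobutenone, a four-membered ring of C1, C6, C5 and C2. C1 is the carbonyl carbon, C6 carries one hydrogen, C5 carries the phenyl group, and C2 carries one hydrogen and the chlorine. C2 is the stereocentre of the drawing, joined to C1, C5, chlorine and hydrogen. The product `O=[C:1]=[CH:6]/[C:5](=[CH:2]\Cl)c1ccccc1` is an open chain with the same atoms, so the two structures are isomers and nothing enters or leaves in this step. Its chain runs from the oxygen through C1, C6 and C5 to C2. C1 is now the central carbon of a ketene, double-bonded to the oxygen on one side and to C6 on the other. C5 still bears the phenyl group, and C2 still bears the chlorine and its hydrogen, but C2 is no longer a stereocentre. Counted from the drawings, the four carbons share five bonding pairs in the reactant and five in the product, and the carbon-oxygen double bond at C1 stands on both sides. What the drawings leave open is the height of the saddle point between these two structures, and that question goes to the calculation.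

Each number in a solvent rests on single points at the gas-phase geometries, in electronic energy at B3LYP-D3(BJ)/def2-SVP, and is set against the gas phase; the barrier is counted from the minimum at the reactant end of the path; up to 0.5 kcal/mol counts as about the same. The calculation finds a barrier of 32.5 kcal/mol in the gas phase. Acetonitrile raises the barrier by 1.8 kcal/mol in the conductor-like model and raises it by 2.2 kcal/mol in SMD. Toluene raises the barrier by 1.0 kcal/mol in the conductor-like model and raises it by 1.4 kcal/mol in SMD. Of the two solvents in the conductor-like model, acetonitrile gives the higher barrier, by 0.8 kcal/mol. The charges are IAO charges. The labelled atoms are the ring carbons C1, C2, C5 and C6 of the reactant as drawn, where C1-C2 breaks, C1-C6 rises to a double bond, C5-C2 rises to a double bond and C6-C5 drops to a single bond. The labelled atoms bear 0.25 e more charge, whatever its sign, at the transition state than at the reactant end of the path. Of every 100 of the 2,962 steps computed alike whose labelled atoms bear over 0.10 e more charge, signs aside, at the transition state, acetonitrile in the conductor-like model lowers the barrier in 71, leaves it about the same in 20 and raises it in 9: this step is one of the 9 with the higher barrier; in SMD acetonitrile raises this step's barrier.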